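How far along its path does the saddle point lie when this sulfur ring gives up sulfur dioxide, and does this step go with others of its kind?

Good question, and the place to begin is the drawing itself, so take the reaction as it stands: `C[C:8]1=[C:7](C)[CH2:1][S:3](=O)(=O)[CH2:4]1>>C[C:8]([C:7](C)=[CH2:1])=[CH2:4].O=[S:3]=O`. Look at the left side first. The reactant, `C[C:8]1=[C:7](C)[CH2:1][S:3](=O)(=O)[CH2:4]1`, is a five-membered ring with one sulfur atom and four carbon atoms. The sulfur atom S3 carries two oxygen atoms, each drawn with a double bond, and it stands between two methylene carbons, C1 and C4. Each of these carbons carries two hydrogens, and neither bears any other group. Next to them stand C7 and C8, joined by the carbon-carbon double bond of the ring, and each of these two carries one methyl group. So the groups at and beside the reacting atoms are the two oxygens on sulfur and the two methyl groups on the neighbours of the methylene carbons. On the right side stand two molecules: the diene `C=C(C)C(=C)C` and sulfur dioxide, `O=S=O`.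

The step drawn here, read from left to right, is a cheletropic loss of sulfur dioxide from a 3-sulfolene to a diene.

Now go through the bonds atom by atom. Sulfur is bonded to carbon at two places, and both of those links go: C1-S3 breaks, and C4-S3 breaks. The sulfur dioxide on the right is S3 with its two oxygens, unchanged in its make-up. The four carbons C1, C7, C8 and C4 stay joined in one open chain. In the diene, C1-C7 rises to a double bond, C8-C4 rises to a double bond, and C7-C8 drops to a single bond. The methyl groups stay where they were, one on C7 and one on C8, and C1 and C4 are now the methylene carbons at the two outer positions of the chain. Five bonds change in all: two break, and three change their order.

The path runs from the saddle point down to both ends: the reactant at one end, the diene and sulfur dioxide at the other. The question now is how far the two breaking bonds, C1-S3 and C4-S3, have come at the saddle point.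

How far a bond has come means the share that it has made of its change in Wiberg bond order between the path's two ends; energies are electronic, at B3LYP-D3(BJ)/def2-SVP, in the gas phase, counted from the minimum at the reactant end of the path. This step's barrier is 21.5 kcal/mol and its reaction energy +3.3 kcal/mol. The saddle point has C1-S3 at 2.21 Å (bond order 0.41) and C4-S3 at 2.37 Å (bond order 0.32). 54%: so far, on the mean, the two breaking bonds have come at the saddle point; over 408 steps of the class, computed alike, the median is 54%, and the middle eight tenths run from 50% to 58%: this step lies inside that span. These steps split at their median reaction energy, +1.1 kcal/mol: the half with the lower reaction energies has its saddle points at a median of 54%, the other half at 55%: within a point of each other: in this class the two halves do not part; this step is of the half with the higher reaction energies. Three classes computed alike, in the order of their median reaction energies, each with that median and with the median of how far the bonds have come at its saddle points: 274 steps of the kind a retro-Diels-Alder loss of dinitrogen from a 3,6-dihydropyridazine to a diene: -31.5 kcal/mol, 38%; 120 steps of the kind a propargyl Claisen-type [3,3]-sigmatropic rearrangement to an allene: -24.9 kcal/mol, 38%; this step's own class, 408 steps: +1.1 kcal/mol, 54%. On a next step of this step's class allow for 4 points to either side of the class's median: eight of ten or more of its steps lie within that. This step's barrier is better taken from ωB97M-V/def2-TZVP, which on the same geometries gives 35.2 kcal/mol. For steps of this kind ωB97M-V/def2-TZVP puts the reaction energy about 13 kcal/mol higher than B3LYP-D3(BJ)/def2-SVP does, which would make it about +16 kcal/mol for this step. At ωB97M-V/def2-TZVP the median reaction energy for this step's class would be about +14 kcal/mol in place of +1.1 kcal/mol.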